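Look at the atoms that are about to react. In `CC[C:2](C(=O)OC)=[N+:8]=[N-:1]` the carbon C2 carries an ethyl group and an ester group, and it is bonded to N8, which in turn is bonded to the terminal nitrogen N1. In `CS[C:6]#[CH:9]` the two carbons of the triple bond differ: C6 carries a thiomethyl group and C9 carries a hydrogen.

Which atoms can join? The two ends of the diazo unit, C2 and N1, must each find one alkyne carbon, and there are two ways to pair them. One way is drawn as `CC[C:2](C(=O)OC)=[N+:8]=[N-:1].CS[C:6]#[CH:9]>>CC[C@:2]1(C(=O)OC)[N:8]=[N:1][C:6](SC)=[CH:9]1`: here C2-C9 forms and N1-C6 forms. This is the substituted carbon at nitrogen path, named for C6, the carbon with the thiomethyl group, which ends up on N1. The other way is drawn as `CC[C:2](C(=O)OC)=[N+:8]=[N-:1].CS[C:6]#[CH:9]>>CC[C@@:2]1(C(=O)OC)[N:8]=[N:1][CH:9]=[C:6]1SC`: here C2-C6 forms and N1-C9 forms, and this is the substituted carbon at carbon path. Each product holds a ring of five atoms, and in each C2-N8 drops to a single bond and C6-C9 drops from a triple to a double bond. The products differ in where the thiomethyl group stands.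

What might one foresee from the structures alone? The forecaster reasoned that C2 would be the electron-rich end of the dipole and N1 the electron-poor end. The forecaster reasoned that the sulfur would push electron density onto C9, and that C6 would be left as the carbon best able to take an approaching nucleophile. That match alone should pair C2 with C6 and N1 with C9. The forecaster thought that the ethyl and ester groups on C2 would leave little room there. The forecaster argued that a bond from C6 to C2 would press the thiomethyl group against those two groups. The forecaster judged that this cost should outweigh the electronic preference. The forecaster expected that the substituted carbon at nitrogen path would have the lower barrier, and that the margin would be moderate.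

The setting, unless another is named: electronic energy, ωB97M-V/def2-TZVP//B3LYP-D3(BJ)/def2-SVP, the gas phase, with a barrier measured from the separated molecules. On the order of the two barriers: the blind forecast that the substituted carbon at nitrogen path would have the lower barrier holds: the barrier in electronic energy above the separated molecules at ωB97M-V/def2-TZVP//B3LYP-D3(BJ)/def2-SVP in the gas phase on the substituted carbon at nitrogen path, 14.1 kcal/mol, is lower than that on the substituted carbon at carbon path, 15.6 kcal/mol. The blind forecast of 2.0 kcal/mol for the gap by which the substituted carbon at nitrogen path would lie below the other, both barriers taken in electronic energy above the separated molecules at ωB97M-V/def2-TZVP//B3LYP-D3(BJ)/def2-SVP in the gas phase, came out 0.5 kcal/mol too large, which counts as a hit.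

How far have the new bonds come at each saddle point? At each transition state the reacting atoms form a ring of five atoms, and the shape is s-trans: the carbonyl group on C2 has its oxygen on the side of its bond to C2 away from the double bond C2-N8. Bond orders are Wiberg bond orders in the IAO basis, at B3LYP-D3(BJ)/def2-SVP. C2-C9 has covered 33% of the way to its product bond order at the transition state of the substituted carbon at nitrogen path, while N1-C6 has covered 23% of the way to its product bond order. On average the two forming bonds stand at 28% of their change in bond order.

Now the rival path, with its own pair of bonds. C2-C6 has covered 27% of the way to its product bond order at the transition state of the substituted carbon at carbon path, and N1-C9 has covered 28% of the way to its product bond order. N1-C9 and C2-C6 are about equally far along at the transition state of the substituted carbon at carbon path.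

The two barriers can now be set side by side. The barrier in electronic energy above the separated molecules at ωB97M-V/def2-TZVP//B3LYP-D3(BJ)/def2-SVP in the gas phase of the substituted carbon at carbon path lies 1.5 kcal/mol above that of the substituted carbon at nitrogen path. In the calculation, the substituted carbon at nitrogen path is favoured over the substituted carbon at carbon path, of the paths computed.

What sets the two transition states apart? One question is how much bond making each has done. The mean share of their change in bond order that the two forming bonds have made at the transition state of the substituted carbon at nitrogen path, 28%, and that at the transition state of the substituted carbon at carbon path, 27%, are about the same, and the transition state is early in both paths. A second question is the balance between the two forming bonds, and its measure is the synchronicity. The synchronicity at the transition state of the substituted carbon at nitrogen path, 0.82, is smaller than that at the transition state of the substituted carbon at carbon path, 0.99.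

Beyond the saddle points lie the two rings, `CC[C@@]1(C(=O)OC)C=C(SC)N=N1` and `CC[C@@]1(C(=O)OC)N=NC=C1SC`. For these products, the reaction energy in electronic energy between the separate, relaxed molecules of the two sides at ωB97M-V/def2-TZVP//B3LYP-D3(BJ)/def2-SVP in the gas phase on the substituted carbon at nitrogen path, -48.8 kcal/mol, is higher than that on the substituted carbon at carbon path, -51.3 kcal/mol.

One comparison remains, at the level of the geometries themselves. The barrier in electronic energy above the separated molecules at B3LYP-D3(BJ)/def2-SVP in the gas phase on the substituted carbon at nitrogen path, 10.7 kcal/mol, and that on the substituted carbon at carbon path, 11.3 kcal/mol, are about the same.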